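In `[CH2:1]=[S+:3][O-:7].C[C:8](C)=[CH:9]c1ccncc1>>C[C:8]1(C)[CH2:1][S:3][O:7][C@@H:9]1c1ccncc1`, which bonds have to be made and broken, and what carries over to a further step like it?

Two new bonds have to be made, C1-C8 and O7-C9. As drawn, from left to right, this step is a 1,3-dipolar cycloaddition of a sulfine (a thiocarbonyl oxide) to an alkene. What is given up is a double bond on each side: C1-S3 drops to a single bond, and C8-C9 drops to a single bond.

Now the molecules, one at a time. The sulfine `[CH2:1]=[S+:3][O-:7]` is a chain of three heavy atoms: C1, a methylene end with two hydrogens, is double-bonded to S3, which carries a formal positive charge, and S3 is joined to O7, which carries a formal negative charge. The alkene `C[C:8](C)=[CH:9]c1ccncc1` has two methyl groups on C8, while C9 carries one hydrogen and a pyridine ring, joined through the ring carbon opposite the nitrogen. The product `C[C:8]1(C)[CH2:1][S:3][O:7][C@@H:9]1c1ccncc1` is a ring of five atoms, running C1, S3, O7, C9, C8 and back to C1, with no formal charges left. C8 now carries C1, C9 and its two methyl groups. C9 now carries four different groups, O7, C8, a hydrogen and the pyridine ring, and the product is drawn with one configuration there.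

The comparison is of electronic energies in the gas phase; both levels are run on one set of geometries, from B3LYP-D3(BJ)/def2-SVP; a reaction energy is the difference between the separate, relaxed molecules of the two sides. The reaction energy of this step is -43.5 kcal/mol at B3LYP-D3(BJ)/def2-SVP, -35.6 kcal/mol at ωB97M-V/def2-TZVP; that is a shift of +7.9 kcal/mol. Over 512 counted steps of this class, the median shift is +8.1 kcal/mol, with eight of ten between +6.5 kcal/mol and +9.6 kcal/mol; this step, one of those counted, lies inside that span. With a further step of this class in hand, the reaction energy at ωB97M-V/def2-TZVP is estimated as the one at B3LYP-D3(BJ)/def2-SVP plus 8.1 kcal/mol, usually to within 1.6 kcal/mol, that span's farthest reach from its median; that margin is on the change of level alone. Worked on this step, -43.5 kcal/mol plus 8.1 kcal/mol makes -35.4 kcal/mol; at ωB97M-V/def2-TZVP the calculation gives -35.6 kcal/mol, a gap of 0.2 kcal/mol, inside the margin.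

How often such an estimate holds was counted on some computed cases of the class; for further cases it may hold less often.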